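In `Fc1cccc([N:4]=[N+:3]=[N-:7])c1.FC(F)(F)OC[C:6]#[CH:1]>>Fc1cccc(-[n:4]2[n:3][n:7][cH:1][c:6]2COC(F)(F)F)c1`, N4 carries a phenyl ring with fluorine in the meta position, N3 stands in the middle of the azide chain and N7 is its free end. On the other partner, C6 bears a methylene group joined through oxygen to the trifluoromethyl group, while C1, the other end of the triple bond, bears hydrogen. Two bonds form, N4-C6 and N7-C1. The product is a five-membered ring with three nitrogens in a row, and its aryl-bearing nitrogen stands next to the carbon that keeps the side chain.

The step drawn here, read from left to right, is a 1,3-dipolar cycloaddition of an azide to an alkyne.

The forecaster reasoned that an aryl azide would be somewhat less reactive than an alkyl azide, because the ring delocalizes the lone pair of the substituted nitrogen. The meta fluorine should change this only slightly. The trifluoromethoxy group should make the alkyne a modestly better partner, but its effect through one saturated carbon was expected to be small. The forecaster judged that neither partner would be strongly activated, and it expected the barrier of an uncatalysed addition to an unactivated terminal alkyne. The forecaster reasoned that converting the triple bond and the azide into a triazole ring with two new bonds would be strongly exothermic. The lost conjugation between azide and aryl ring should be a minor cost.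

What follows is electronic energy at ωB97M-V/def2-TZVP on geometries from B3LYP-D3(BJ)/def2-SVP in the gas phase, with each barrier counted from the separated molecules, wherever nothing else is named. For this step the calculation gives an 18.3 kcal/mol barrier above the separated molecules, in electronic energy at ωB97M-V/def2-TZVP//B3LYP-D3(BJ)/def2-SVP in the gas phase. The blind forecast of 25.0 kcal/mol for the barrier in electronic energy above the separated molecules at ωB97M-V/def2-TZVP//B3LYP-D3(BJ)/def2-SVP in the gas phase came out 6.7 kcal/mol too high.

The same saddle point carries a second number. Beside the first, the calculation has a 24.1 kcal/mol barrier above the complex of the two partners, in electronic energy at ωB97M-V/def2-TZVP//B3LYP-D3(BJ)/def2-SVP in the gas phase. Counted from the complex of the two partners the barrier in electronic energy at B3LYP-D3(BJ)/def2-SVP in the gas phase is 8.0 kcal/mol higher than counted from the separated molecules. The depth of the complex is no sharp number here: in a double-zeta basis close partners borrow each other's basis functions, and that lowers both the complex and the transition state by a few kcal/mol against the separated molecules.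

The next question is what the level of theory does to the number. With the saddle point and the minima on both sides kept as optimised at B3LYP-D3(BJ)/def2-SVP, the barrier in electronic energy above the separated molecules in the gas phase comes to 11.8 kcal/mol at B3LYP-D3(BJ)/def2-SVP, 17.8 kcal/mol at M06-2X/6-311+G(d,p), 16.0 kcal/mol at M06-2X/6-31G(d), 17.7 kcal/mol at ωB97X-D/6-311+G(d,p) and 18.3 kcal/mol at ωB97M-V/def2-TZVP. Each shift can also be stated on its own. First, in electronic energy in the gas phase, the change from B3LYP-D3(BJ)/def2-SVP to M06-2X/6-311+G(d,p)//B3LYP-D3(BJ)/def2-SVP raises the barrier, counted from the separated molecules, by 6.0 kcal/mol. Next, in electronic energy in the gas phase, the change from B3LYP-D3(BJ)/def2-SVP to M06-2X/6-31G(d)//B3LYP-D3(BJ)/def2-SVP raises the barrier, counted from the separated molecules, by 4.2 kcal/mol. Then, in electronic energy in the gas phase, the change from B3LYP-D3(BJ)/def2-SVP to ωB97X-D/6-311+G(d,p)//B3LYP-D3(BJ)/def2-SVP raises the barrier, counted from the separated molecules, by 5.9 kcal/mol.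

The step ends in the product ring. It has a reaction energy that comes to -65.9 kcal/mol between the minima at the two ends of the path, in electronic energy at ωB97M-V/def2-TZVP//B3LYP-D3(BJ)/def2-SVP in the gas phase. It also has a reaction energy that comes to -63.4 kcal/mol between the minima at the two ends of the path, in electronic energy at B3LYP-D3(BJ)/def2-SVP in the gas phase. The overall change shows a reaction energy that comes to -73.3 kcal/mol between the separate, relaxed molecules of the two sides, in electronic energy at ωB97M-V/def2-TZVP//B3LYP-D3(BJ)/def2-SVP in the gas phase. On the energy of the whole reaction, the blind forecast of -60.0 kcal/mol for the reaction energy in electronic energy between the separate, relaxed molecules of the two sides at ωB97M-V/def2-TZVP//B3LYP-D3(BJ)/def2-SVP in the gas phase came out 13.3 kcal/mol too high.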